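`CC[C:1]#[N+:6][CH2-:4].C[C:2](CF)=[O:3]`

What goes along with the barrier when the group on C1 is changed in this ring closure?

Let us take it slowly, and begin with the bonds, which can be read off the drawn reaction of the ethyl member: `CC[C:1]#[N+:6][CH2-:4].C[C:2](CF)=[O:3]>>CC[C:1]1=[N:6][CH2:4][O:3][C@@:2]1(C)CF`. C1-C2 forms. C4-O3 forms. C2-O3 drops to a single bond, C1-N6 drops from a triple to a double bond, and no bond is drawn as breaking outright.

Now look at what each partner brings. One molecule is the ketone `C[C:2](=[O:3])CF`, and it is the same in all four members. C2 carries a methyl group and a fluoromethyl group, and O3 stands on C2 as the carbonyl oxygen. The other molecule, `[CH2-:4][N+:6]#[C:1]CC`, holds a chain of three atoms, C1, N6 and C4, drawn with a positive formal charge on N6 and a negative formal charge on C4. The two ends of that chain are the atoms that take up the new bonds: C1 bonds to C2, and C4 bonds to O3.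

It helps to walk round the ring that closes. Starting at C1 you pass N6, then C4, then O3, then C2, and from C2 you come back to C1. The product of the ethyl member, `CC[C:1]1=[N:6][CH2:4][O:3][C@@:2]1(C)CF`, holds a five-membered ring with one nitrogen and one oxygen in it. As drawn, N6 and C4 are formally neutral in the product. C4 ends up as a methylene between N6 and O3, and C2 ends up bound to C1, to O3, to its methyl group and to its fluoromethyl group.

What differs from member to member? The group on C1, and nothing else. Beside the ethyl member stand the hydrogen member, `[CH:1]#[N+:6][CH2-:4]`, the phenyl member, `[CH2-:4][N+:6]#[C:1]c1ccccc1`, and the methyl member, `[CH2-:4][N+:6]#[C:1]C`. They close to `C[C@:2]1(CF)[CH:1]=[N:6][CH2:4][O:3]1`, `C[C@@:2]1(CF)[O:3][CH2:4][N:6]=[C:1]1c1ccccc1` and `C[C:1]1=[N:6][CH2:4][O:3][C@@:2]1(C)CF`. The varied group stands directly on C1, one of the two atoms that bond to the ketone's carbon and oxygen, and C4 lies two bonds away from C1, with N6 between them. The group stays on C1 in every product, and none of its own bonds are among those that form.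

As drawn, the members fall into three groups. The hydrogen member has a bare hydrogen on C1. The ethyl and methyl members have an open saturated chain there. The phenyl member has a six-membered ring joined to C1 through one of its ring carbons. The ring that closes and the atoms that take up the new bonds are alike in all four.

That leaves the open questions. How high is the climb for each member, and which other quantity moves with it?

One note on the energies: unless something else is named, an energy here is an electronic energy at ωB97M-V/def2-TZVP on geometries from B3LYP-D3(BJ)/def2-SVP in the gas phase and a barrier is counted from the separated molecules. Set the hydrogen and ethyl members side by side: the barrier in electronic energy above the separated molecules at ωB97M-V/def2-TZVP//B3LYP-D3(BJ)/def2-SVP in the gas phase for the hydrogen member, 1.8 kcal/mol, is higher than that for the ethyl member, -1.2 kcal/mol. Then take the remaining pair, where in the calculation the barrier in electronic energy above the separated molecules at ωB97M-V/def2-TZVP//B3LYP-D3(BJ)/def2-SVP in the gas phase for the phenyl member, 0.0 kcal/mol, and that for the methyl member, -0.9 kcal/mol, are about the same. Across the four, the calculation spans a range of 3.0 kcal/mol between the lowest and the highest value of the barrier in electronic energy above the separated molecules at ωB97M-V/def2-TZVP//B3LYP-D3(BJ)/def2-SVP in the gas phase in the series.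

Now we turn to the transition state itself. By bond order is meant the Wiberg bond order in the IAO basis, by charge the IAO charge, at B3LYP-D3(BJ)/def2-SVP. With that in hand, where on the path does the saddle point stand? In the calculation, the transition state is early in all four members. Look at the two new bonds in one member: C1-C2 stands at 38% of its change in bond order at the transition state of the ethyl member, and C4-O3 stands at 16% of its change in bond order. For comparison, C1-C2 stands at 36% of its change in bond order at the transition state of the phenyl member, and C4-O3 stands at 19% of its change in bond order. Which of the two new bonds has come further in the remaining members? C1-C2 is further along than C4-O3 at the transition state of the hydrogen member, and at the transition state of the methyl member, C4-O3 is less advanced than C1-C2.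

Does a distance at the transition state go along with the barrier? The optimised structures have C4-O3 at 2.44 Å at the transition state of the hydrogen member and C4-O3 at 2.47 Å at the transition state of the ethyl member. They also have C4-O3 at 2.48 Å at the transition state of the methyl member and C4-O3 at 2.31 Å at the transition state of the phenyl member.

Among the four members, in two of the three pairs that differ in both, the lower barrier in electronic energy above the separated molecules at ωB97M-V/def2-TZVP//B3LYP-D3(BJ)/def2-SVP in the gas phase goes with the longer C4-O3 distance at the transition state, in the other one with the shorter: the two do not go one way together; in one further pair the barrier differs though that distance does not.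

Next comes the charge on C1, the atom that bears the varied group. In rising order of the charge on C1 at the transition state: the hydrogen member, -0.07 e; the phenyl member, 0.04 e; the ethyl member, 0.07 e, and the methyl member, 0.08 e, about the same.

Among the four members, in every pair that differs in both, the lower barrier in electronic energy above the separated molecules at ωB97M-V/def2-TZVP//B3LYP-D3(BJ)/def2-SVP in the gas phase goes with the more positive charge on C1 at the transition state.

Last come the reaction energies of the four ring closures. In rising order of the reaction energy in electronic energy between the separate, relaxed molecules of the two sides at ωB97M-V/def2-TZVP//B3LYP-D3(BJ)/def2-SVP in the gas phase: the ethyl member, -61.9 kcal/mol, and the methyl member, -61.8 kcal/mol, about the same; the phenyl member, -59.2 kcal/mol, and the hydrogen member, -59.0 kcal/mol, about the same.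

Among the four members, in every pair that differs in both, the lower barrier in electronic energy above the separated molecules at ωB97M-V/def2-TZVP//B3LYP-D3(BJ)/def2-SVP in the gas phase goes with the lower reaction energy between the separate, relaxed molecules of the two sides; in one further pair the barrier differs though the reaction energy does not.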